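Which bonds have to be made and broken in this reaction: `CC(C)/[CH:7]=[S+:8]/[O-:1].C/[CH:9]=[CH:6]/OC(F)(F)F>>CC(C)[C@@H:7]1[S:8][O:1][C@@H:6](OC(F)(F)F)[C@@H:9]1C`? As drawn, from left to right, this step is a 1,3-dipolar cycloaddition of a sulfine (a thiocarbonyl oxide) to an alkene. This sulfine has two forms, and this step starts from the one with the larger group on carbon across from the oxygen; its barrier and reaction energy count from that form alone.

Take the sulfine. C7 carries one hydrogen and an isopropyl group and is double-bonded to S8, which bears the formal positive charge, and O1, bonded to S8, bears the formal negative charge. Now the alkene, whose double bond joins C9 and C6. What sits on those two carbons? C9 carries a methyl group and one hydrogen, and C6 carries one hydrogen and the oxygen of a trifluoromethoxy group. Which new bonds do you have to draw? C7-C9 forms between the carbon of the sulfine and the methyl-bearing carbon of the alkene, and O1-C6 forms between the sulfine oxygen and the carbon with the trifluoromethoxy group. And the double bonds? C7-S8 drops to a single bond, and C9-C6 drops to a single bond. What do you get? A neutral five-membered ring runs through C7, S8, O1, C6 and C9, with C7, C6 and C9 drawn as stereocentres. The saddle point of this step is endo, with methyl as the reference group.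

Every barrier is taken from the separated molecules; all barriers rest on electronic energies from B3LYP-D3(BJ)/def2-SVP; no structure was relaxed in a solvent model: each such model acts on the gas-phase geometries as they are. In the gas phase this step's barrier is 7.5 kcal/mol; in a conductor-like polarizable continuum model of toluene it is 8.7 kcal/mol, a shift of +1.2 kcal/mol with the change of medium. Taking the 492 counted steps of the class together, eight of ten shifts lie from +0.7 kcal/mol to +1.9 kcal/mol, around a median of +1.3 kcal/mol; this step, itself counted, lies within that span. As for a further step of this class, add 1.3 kcal/mol to the value in the gas phase, and the result estimates that step's barrier in the conductor-like model of toluene, the margin being 0.6 kcal/mol (so far does the span reach from its median); that margin is on the change of medium alone. For the step at hand, 7.5 kcal/mol plus 1.3 kcal/mol gives 8.8 kcal/mol; computed in the conductor-like model of toluene, the barrier is 8.7 kcal/mol; the two lie 0.1 kcal/mol apart, inside the margin; the barrier in the gas phase, left as it is, lies 1.2 kcal/mol from the value computed in the conductor-like model of toluene. A basis as small as def2-SVP describes oxidised sulfur poorly. This step's gas-phase barrier is better taken from ωB97M-V/def2-TZVP, which on the same geometries gives 19.1 kcal/mol.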